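The bonds to be broken and reordered are named by the atom labels of the reaction `COC[C:9]1=[CH:3][C@@H:6]2CC[C@H:8]1[C:5]2=[O:1]>>COC[C:9]1=[CH:8]CC[CH:6]=[CH:3]1.[C-:5]#[O+:1]`. The step drawn here, read from left to right, is a cheletropic loss of carbon monoxide from a cyclic ketone to a diene. The reactant is a bicyclic ketone of seven ring atoms. C6 and C8 are its two bridgehead carbons, and three links join them. One link is the single carbonyl carbon C5, which carries O1. The second is the pair C3 and C9, joined by a double bond. The third is a pair of unlabelled methylene carbons. Read around the skeleton, C9, C3, C6, the two methylene carbons and C8 form a six-membered ring, and C5 spans that ring from C6 to C8, closing two five-membered rings.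

Two bonds break, C6-C5 and C8-C5. Both end at the carbonyl carbon, so C5 departs with O1 as carbon monoxide, drawn with a negative formal charge on C5 and a positive one on O1. The C5-O1 bond, a double bond in the ketone, rises to a triple bond. No new bond joins atoms that were apart in the reactant. The remaining changes are a shift of double bonds within the six-membered ring: C6-C3 rises to a double bond, C9-C8 rises to a double bond, and C3-C9 drops to a single bond. The product is a cyclohexadiene in which C8, C9, C3 and C6 make up the diene chain, while the two methylene carbons still link C6 and C8.

At the reacting atoms, C9 bears a methoxymethyl group, the one substituent of the molecule, and keeps it in the product as an inner carbon of the diene. C3, C6 and C8 each bear one hydrogen, and C5 bears O1 beside its two ring bonds. The substituent therefore stands next to C8, at one of the two breaking bonds. C6, at the other breaking bond, has as its alkene neighbour C3, which carries hydrogen. As drawn, C6 and C8 are stereocentres in the reactant, and neither is one in the diene.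

Counted from the minimum at the reactant end of the path, the energies are electronic, at B3LYP-D3(BJ)/def2-SVP in the gas phase; how far a bond has come is measured by the share made of its change in Wiberg bond order from end to end of the path. 32.3 kcal/mol is the barrier, +6.3 kcal/mol the reaction energy. The saddle point has C6-C5 at 2.10 Å (bond order 0.40) and C8-C5 at 2.09 Å (bond order 0.40). On the mean the two breaking bonds have come 56% of their way at the saddle point; the 333 steps of its class computed alike show a median of 58%, eight of ten between 56% and 60%: this step lies at the lower edge of that span, within a point of its end. Of these steps the half with a reaction energy of +28.4 kcal/mol or under has its saddle points at a median of 57%, the other half at 58%: within a point of each other: in this class the two halves do not part; this step is of the less uphill half. Over 87 classes computed alike the classes' saddle points lie at a median of 27% in the most downhill third of the classes, by their median reaction energies (-107.9 kcal/mol to -31.5 kcal/mol), of 39% in the middle third and of 51% in the third at the uphill end (-9.5 kcal/mol to +39.7 kcal/mol); this step's class, at +28.4 kcal/mol, stands in the last third; for related steps textbooks know this direction, the more downhill the earlier the saddle point, as the Hammond postulate. Eight of ten or more of the steps of this step's class keep within 2 points of its median; allow for as much on a next step of the class.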